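The reaction `[H]/[N:7]=[C:6](\O)[O:1][C:8](=C)N>>C=[C:8](N)[NH:7][C:6](O)=[O:1]` starts from an open chain in which C6 bears a hydroxyl group and a double bond to N7, and C8 bears an amino group and a methylene end. What changes in this step is this: a carbon-nitrogen bond forms, a carbon-oxygen bond breaks, a carbon-oxygen single bond becomes a double bond and a carbon-nitrogen double bond becomes a single bond; the class of this step holds steps that start from one molecule, taken from two public data sets and computed anew, that share one pattern of such changes with it. The class takes in which changing bonds share an atom and leaves out all else in a structure; in size the members go up to 9 non-hydrogen atoms.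

What links the reacting atoms in the reactant? O1 bridges C6 and C8 by two single bonds. N7 carries one hydrogen and is joined to C6 alone, which places it three bonds away from C8 along the chain.

Which bonds change, and between which atoms? C8-N7 forms and C8-O1 breaks, which hands C8 from O1 to N7. C6-O1 rises to a double bond, and C6-N7 drops to a single bond. At the saddle point the reacting atoms C8, N7, C6 and O1 form a ring of four atoms.

What is new in the product? N7 is now the bridge between C6 and C8 and keeps one hydrogen of its own, while O1 is a carbonyl oxygen on C6 alone. The product is a carbamic acid, with C8 as the carbon on its nitrogen.

Electronic energies in the gas phase, barriers from the minimum at the reactant end of the path; both levels on geometries from B3LYP-D3(BJ)/def2-SVP.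

The barrier of this step: 40.3 kcal/mol at B3LYP/def2-SVP; 39.9 kcal/mol at B3LYP-D3(BJ)/def2-SVP; the move, -0.4 kcal/mol. Of its class 50 steps are computed alike: for them that move has a median of -0.5 kcal/mol, and eight of ten lie between -1.0 kcal/mol and -0.1 kcal/mol: this step lies inside that span. A small median move, -0.5 kcal/mol: the allowance is what to mind; for a next step computed alike expect the barrier at B3LYP-D3(BJ)/def2-SVP within 0.5 kcal/mol of its barrier at B3LYP/def2-SVP plus the class's median: of the steps counted, eight of ten or more bear that out. If nothing is added, this step's barrier at B3LYP/def2-SVP is 0.4 kcal/mol off the one at B3LYP-D3(BJ)/def2-SVP; the class's median added gives a sum of 39.8 kcal/mol, 0.1 kcal/mol away: within the allowance. The 50 steps counted include this step.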